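The ring of atoms in which the bonds change has four members at the saddle point of this reaction: `C[C:4](N/C=N\N)=[O:1].[H][H]>>C[CH:4](N/C=N\N)[OH:1]`. In this step, as in every member of its class, a carbon-hydrogen bond forms, a hydrogen-oxygen bond forms, a hydrogen-hydrogen bond breaks and a carbon-oxygen double bond becomes a single bond; the members are steps that start from two molecules, all from a public data set and recomputed here. For the class it counts which bonds change and which of them share an atom, nothing else in the molecules; no member has more than 9 non-hydrogen atoms. One molecule, `C[C:4](N/C=N\N)=[O:1]`, is an open chain. Its carbonyl carbon C4 carries a methyl group and an amide nitrogen, and a double bond joins C4 to O1, which bears nothing further. The amide nitrogen holds one hydrogen and links C4 to a carbon with one hydrogen of its own; that carbon is double-bonded to a second nitrogen, and an amino group on this nitrogen ends the chain. The other molecule, `[H][H]`, is dihydrogen, Ha bonded to Hb and nothing else. The four reacting atoms are two from each molecule: C4 and O1 from the chain, Ha and Hb from dihydrogen. Ha-Hb breaks, C4-Hb forms and O1-Ha forms, and C4-O1 drops to a single bond. In the product, `C[CH:4](N/C=N\N)[OH:1]`, C4 bears the methyl group, the amide nitrogen, the new hydrogen Hb and the oxygen O1, and O1 is now a hydroxyl oxygen carrying Ha. One level throughout, B3LYP-D3(BJ)/def2-SVP, gas phase, geometries and harmonic frequencies included; in this class two molecules meet at the saddle point; each barrier is taken from the separated molecules. A barrier with zero-point energy is the electronic barrier plus the change in the energy that vibrations retain at absolute zero. The electronic barrier of this step, 62.3 kcal/mol, becomes 63.3 kcal/mol with zero-point energy: the correction amounts to +1.0 kcal/mol. Counted over 44 of the class's steps, the correction has a median of +1.8 kcal/mol; the middle four fifths reach from +1.1 kcal/mol to +3.0 kcal/mol; the step told here lies under that range. To estimate a further step of this class, add 1.8 kcal/mol to its electronic barrier and expect to be within 1.2 kcal/mol, as for at least four in five counted steps. Checked on this step itself: 64.1 kcal/mol from the rule, 63.3 kcal/mol from the calculation, a distance of 0.8 kcal/mol, inside the margin; the margin is the greater distance from the median to an end of the range, so a step past the end nearer the median may still fall inside it.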